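`COC[N:8]=[N+:3]=[N-:5].C/[CH:7]=[CH:2]\[N+](=O)[O-]>>COC[N:8]1[N:3]=[N:5][C@H:2]([N+](=O)[O-])[C@@H:7]1C`

`CC[N:8]=[N+:3]=[N-:5].C/[CH:7]=[CH:2]\[N+](=O)[O-]>>CC[N:8]1[N:3]=[N:5][C@H:2]([N+](=O)[O-])[C@@H:7]1C`

Taken from left to right as drawn, each of the two reactions is a 1,3-dipolar cycloaddition of an azide to an alkene.

Both reactions have the same alkene on the left-hand side: C7 and C2 are joined by a double bond, C7 bears a methyl group and C2 a nitro group. Beside the alkene stands an organic azide, a chain of the three nitrogen atoms N8, N3 and N5, substituted at N8, with a formal positive charge on N3 and a formal negative charge on N5. The right-hand side of each reaction is a single molecule, built on a five-membered ring whose atoms in sequence are N8, N3, N5, C2 and C7. Two bonds form: N8-C7 and N5-C2. N8-N3, drawn double on the left-hand side, drops to a single bond, and C7-C2 drops to a single bond as well. The formal charges on N3 and N5 are gone on the right-hand side. The one group that is changed sits on N8: a methoxymethyl group in the methoxymethyl member, an ethyl group in the ethyl member. On the left-hand side it is bonded to the substituted end of the azide, on the right-hand side to the ring nitrogen joined to C7 and N3; on both sides it therefore stands directly on an atom whose bonds change. Each group is attached through a methylene carbon, which bears a methoxy group in the methoxymethyl member and a methyl group in the ethyl member.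

Lower means further towards the negative; at 1.0 kcal/mol or less apart, two reaction energies are too close to call; both reaction energies are defined alike: the difference between the separate, relaxed molecules of the two sides, with the left-hand side subtracted; the four reaction energies are electronic energies, computed for the gas phase; structures are not part of the comparison: reactants and products are those optimised at B3LYP-D3(BJ)/def2-SVP for both levels.

The methoxymethyl member's reaction energy at B3LYP-D3(BJ)/def2-SVP amounts to -29.3 kcal/mol, the ethyl member's to -27.1 kcal/mol: a difference of 2.2 kcal/mol, and the methoxymethyl member lies lower.

At ωB97M-V/def2-TZVP the methoxymethyl member shows a reaction energy of -31.6 kcal/mol, the ethyl member one of -30.8 kcal/mol: too close to call, the difference being 0.8 kcal/mol.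

Run the ethyl member's reaction forwards and the methoxymethyl member's backwards, on paper: the energy of that exchange is the ethyl member's reaction energy less the methoxymethyl member's.

Between B3LYP-D3(BJ)/def2-SVP and ωB97M-V/def2-TZVP the shifts in reaction energy are -2.3 kcal/mol for the methoxymethyl member, -3.7 kcal/mol for the ethyl member; the difference reads +2.2 kcal/mol at B3LYP-D3(BJ)/def2-SVP and +0.8 kcal/mol at ωB97M-V/def2-TZVP and so changes by 1.4 kcal/mol.

From 758 reactions of this class 837 pairs were formed and counted: this change of level shifts a reaction energy by 2.8 kcal/mol and the difference within a pair by 0.4 kcal/mol, median sizes; in eight pairs out of ten the difference changes by at most 1.0 kcal/mol; for the 574 pairs that can be ranked at B3LYP-D3(BJ)/def2-SVP, the ranking at ωB97M-V/def2-TZVP is the same in 482, reversed in 3 and too close to call in 89; this pair is one of the pairs counted for the class.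

In the case of one more pair from this class, the difference at ωB97M-V/def2-TZVP can be put equal to the one at B3LYP-D3(BJ)/def2-SVP, a rule that is off by 1.0 kcal/mol or less eight times out of ten; the ranking is kept in 482 of 574 ranked pairs; for a single reaction energy the median shift is 2.8 kcal/mol: at least twice a difference's 0.4 kcal/mol; the counts compare one setting with the other and give no verdict on either level.

The rule, applied to this pair, misses by 1.4 kcal/mol, outside the 1.0 kcal/mol allowed; at B3LYP-D3(BJ)/def2-SVP the lower reaction energy belongs to the methoxymethyl member; at ωB97M-V/def2-TZVP the call is too close.

How often such an estimate holds was counted on some computed cases of the class; for further cases it may hold less often.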